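`C[B:1](C)[C@H:8]1[CH:9]=[CH:4][CH:2]=[C:6]1Br>>C[B:1](C)[C@@H:9]1[CH:8]=[C:6](Br)[CH:2]=[CH:4]1`

`C[B:1](C)[C@H:8]1[CH:9]=[CH:4][CH:2]=[C:6]1c1ccccc1F>>C[B:1](C)[C@@H:9]1[CH:8]=[C:6](c2ccccc2F)[CH:2]=[CH:4]1`

The pair shown is made of two reactions of a single class: from left to right as drawn, a [1,5]-sigmatropic shift of a boryl group around a cyclopentadiene ring each time.

The one change between the two structures is the group on C6: a bromine atom in the bromo member, a 2-fluorophenyl ring in the 2-fluorophenyl member. The labels run alike in the two reactions, and one account does for both. On the left-hand side stands a cyclopentadiene whose ring carbon C8 carries the dimethylboryl group, with its boron labelled B1. C8 is the one saturated carbon of the ring, and its ring neighbours are C6 and C9. On the right-hand side stands an isomer with the dimethylboryl group on C9, which is now the saturated ring carbon, with C8 and C4 as its ring neighbours. The right-hand side has a new bond, B1-C9, and B1-C8 is lost. Within the ring, C8-C6 and C4-C2 rise to double bonds, while C9-C4 and C2-C6 drop to single bonds. The changed group is attached to C6, an atom at the end of two of these ring bonds, C8-C6 and C2-C6. C6 holds no bond to boron on either side. On the left-hand side it is next to C8, the carbon bearing boron. On the right-hand side it is two bonds from C9, the carbon bearing boron, by way of C8.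

The level B3LYP-D3(BJ)/def2-SVP and the gas phase are common to the four reaction energies; reactants and products keep the structures optimised at B3LYP-D3(BJ)/def2-SVP, where their harmonic frequencies are computed as well; reaction energies are ranked with their signs, the more negative being the lower, and not ranked at 1.0 kcal/mol or less apart; for both members the reaction energy is taken between the reactant and the product, each at its lowest located minimum, right-hand side less left-hand side; the zero-point-corrected energy of a molecule is its electronic energy together with what its harmonic vibrations hold at absolute zero.

In electronic energy the reaction energy of the bromo member is 1.3 kcal/mol and that of the 2-fluorophenyl member 4.0 kcal/mol; the bromo member's reaction energy is the lower of the two, by 2.7 kcal/mol.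

Taken in the zero-point-corrected energy, the reaction energy is 1.2 kcal/mol in the bromo member's case and 4.1 kcal/mol in the 2-fluorophenyl member's: a difference of 2.9 kcal/mol, and the bromo member lies lower.

The difference, the 2-fluorophenyl member's reaction energy less the bromo member's, is itself a reaction energy: that of a formal exchange, the 2-fluorophenyl member's reaction run forwards and the bromo member's run backwards.

The step from electronic energy to the zero-point-corrected energy changes the reaction energy of the bromo member by -0.1 kcal/mol and that of the 2-fluorophenyl member by +0.1 kcal/mol; the difference reads +2.7 kcal/mol in electronic energy and +2.9 kcal/mol in the zero-point-corrected energy and so changes by 0.2 kcal/mol.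

In this class, where 65 pairs of 50 reactions are counted, a pair's difference changes by a median of 0.1 kcal/mol, against 0.1 kcal/mol for a reaction energy alone, both as sizes; in eight pairs out of ten the change is 0.3 kcal/mol or less; ranking is possible in electronic energy for 47 pairs: in the zero-point-corrected energy the ranking comes out the same in 47, opposite in none, too close to call in none; this pair is part of that count.

In the case of one more pair from this class, the difference in electronic energy is kept as the estimate in the zero-point-corrected energy, with 0.3 kcal/mol either way covering eight cases out of ten; the ranking is kept in 47 of 47 ranked pairs; single reaction energies are shifted no more than differences in this class: 0.1 kcal/mol against 0.1 kcal/mol in the median; the counts compare one setting with the other and give no verdict on the harmonic treatment.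

The rule, applied to this pair, misses by 0.2 kcal/mol, within the 0.3 kcal/mol allowed; and the bromo member keeps the lower reaction energy from electronic energy to the zero-point-corrected energy.

How often such an estimate holds was counted on some computed cases of the class; for further cases it may hold less often.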